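Start with the groups that sit next to the metal, and keep this drawing in front of you: `[RhH:3]<-1(<-[CH:4](=[CH2:2]1)CCSc1ncnc2c1cnn2Cc1cnccc1)(<-[C-]#[O+])(<-[P](C)(C)C)<-[C-]#[O+]>>[Rh:3](<-[C-]#[O+])([C@H:4]([CH3:2])CCSc1ncnc2c1cnn2Cc1cccnc1)(<-[P](C)(C)C)<-[C-]#[O+]`. In the starting complex Rh3 holds trimethylphosphine and two carbon monoxide ligands. Beside them you find H3, bonded straight to Rh3, and the alkene C4-C2, held side-on through both of its carbons. C2 is the bare end of that alkene. C4 carries a carbon chain that runs to a sulfur atom, the sulfur sits on a fused pyrazolopyrimidine, and a methylene on a ring nitrogen of that system leads out to a pyridine. All of this hangs away from the metal and takes no part in the bond changes. A neural network potential named OrbMol v2 gave both geometries and energies. Which atoms move? As drawn, C2-H3 forms, and Rh3-H3 and Rh3-C2 break. What happens here is a hydride shift from rhodium to the end carbon of a bound alkene. What does the drawing leave open? First, how does the alkene sit at the start? The alkene starts turned across the bond from Rh3 to H3 and must line up on the way. Then, how far does the hydrogen travel between the points? Rh3-H3 moves from 1.56 Å in the first minimum to 1.62 Å at the saddle. C2-H3 goes from 1.64 Å at the transition state to 1.09 Å in the second minimum. What becomes of the alkene bond along the way? C4-C2 is 1.40 Å in the first minimum, 1.44 Å in the transition structure and 1.53 Å in the second minimum. Does the metal keep its hold on both carbons at the top? At the saddle point Rh3-C2 stands at 2.21 Å, and at the saddle point Rh3-C4 is 2.11 Å. And what shape does the moving hydrogen trace? The angle C4-Rh3-H3 measures 77° in the transition state, and the angle Rh3-H3-C2 is 86° in the transition state. Now read the end of the step: C2 has become a methyl group, and C4 sits on Rh3 through a single bond as a branched alkyl carbon, with the chain still attached. Now turn to the energies. OrbMol v2 imitates ωB97M-V/def2-TZVPD, and a small network trained at this level on like steps corrected its electronic energies. Zero-point energy is not part of the electronic energies, while a hydrogen moves in this step. Counting starts at the first minimum, with gas-phase electronic energy. Getting over the transition state costs you an activation barrier of 17.5 kcal/mol. One starting conformer lies behind the barrier. The step ends 3.3 kcal/mol below its start, and the alkyl complex then faces a return barrier of 20.8 kcal/mol. Keep the limits of the picture in view. Forms with the ligands rearranged were not computed. The other steps of the cycle were not calculated.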